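I start with the bonds in `COc1ccc([C:7]2=[CH:2][C@H:4](C)[N:1]=[N:5][CH2:3]2)cc1>>COc1ccc([C:7](/[CH:2]=[CH:4]/C)=[CH2:3])cc1.[N:1]#[N:5]`. C4-N1 has to break. C3-N5 has to break. C4-C2 rises to a double bond, and C7-C3 rises to a double bond. C2-C7 drops to a single bond. N5-N1 is a double bond on the left and a triple bond on the right. As drawn, no pair of atoms gets a bond it lacked.

I read the left side again. The ring as drawn has six members. N1 is bonded to N5. C4 carries the methyl group, and C7 carries the methoxyphenyl ring. C3 is a methylene carbon.

Now the right side. C7 carries C3 through a double bond. C2 and C4 are joined by a double bond, and the methyl group stays on C4. One molecule goes in and two come out.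

As drawn, from left to right, this step is a retro-Diels-Alder loss of dinitrogen from a 3,6-dihydropyridazine to a diene.

I write down what I need to settle. How high is the barrier? From which point do I count it? What happens to the number when I change the method on fixed structures? What happens when I change the medium? I take these in turn.

Barriers are counted from the reactant at its lowest located minimum; unless something else is named they are given in electronic energy, in the gas phase, at ωB97M-V/def2-TZVP//B3LYP-D3(BJ)/def2-SVP. On that footing the step has a barrier of 12.9 kcal/mol in electronic energy above the reactant at its lowest located minimum at ωB97M-V/def2-TZVP//B3LYP-D3(BJ)/def2-SVP in the gas phase. I keep that number as my reference and move on.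

Next, the zero. There is one reactant here, and I have no pair of partners to separate. A path also has an end of its own on the reactant side, and that end is a starting point too. That zero carries a barrier of 12.9 kcal/mol in electronic energy above the minimum at the reactant end of the path at ωB97M-V/def2-TZVP//B3LYP-D3(BJ)/def2-SVP in the gas phase.

Now I hold the structures still and change only the method. Keeping the structures of the saddle point and of the minima on both sides as B3LYP-D3(BJ)/def2-SVP gave them, the barrier in electronic energy above the reactant at its lowest located minimum in the gas phase is 9.5 kcal/mol at B3LYP-D3(BJ)/def2-SVP, 7.9 kcal/mol at B3LYP-D3(BJ)/def2-TZVP, 11.7 kcal/mol at M06-2X/6-311+G(d,p), 12.0 kcal/mol at PBE0-D3(BJ)/def2-TZVP and 12.9 kcal/mol at ωB97M-V/def2-TZVP. I set each one against the level that made the geometry, and I pass no judgement on any of them. In electronic energy in the gas phase, the change from B3LYP-D3(BJ)/def2-SVP to B3LYP-D3(BJ)/def2-TZVP//B3LYP-D3(BJ)/def2-SVP lowers the barrier, counted from the reactant at its lowest located minimum, by 1.6 kcal/mol. Then the next comparison: in electronic energy in the gas phase, the change from B3LYP-D3(BJ)/def2-SVP to M06-2X/6-311+G(d,p)//B3LYP-D3(BJ)/def2-SVP raises the barrier, counted from the reactant at its lowest located minimum, by 2.2 kcal/mol. The third comparison comes out like this: in electronic energy in the gas phase, the change from B3LYP-D3(BJ)/def2-SVP to PBE0-D3(BJ)/def2-TZVP//B3LYP-D3(BJ)/def2-SVP raises the barrier, counted from the reactant at its lowest located minimum, by 2.5 kcal/mol.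

Last, the medium. I have two media here, with two continuum models for each, and I go through the four cases one at a time. Going from the gas phase to a conductor-like polarizable continuum model of acetonitrile at B3LYP-D3(BJ)/def2-SVP, in electronic energy, raises the barrier, counted from the reactant at its lowest located minimum, by 1.8 kcal/mol. Then the second case: going from the gas phase to the SMD (solvation model based on density) continuum model of acetonitrile at B3LYP-D3(BJ)/def2-SVP, in electronic energy, raises the barrier, counted from the reactant at its lowest located minimum, by 2.4 kcal/mol. On to the third: going from the gas phase to a conductor-like polarizable continuum model of toluene at B3LYP-D3(BJ)/def2-SVP, in electronic energy, moves the barrier, counted from the reactant at its lowest located minimum, by 1.0 kcal/mol, which counts as about the same. The fourth case completes the set: going from the gas phase to the SMD (solvation model based on density) continuum model of toluene at B3LYP-D3(BJ)/def2-SVP, in electronic energy, raises the barrier, counted from the reactant at its lowest located minimum, by 1.3 kcal/mol.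

Where does the step lead? It leads to the diene `C=C(/C=C/C)c1ccc(OC)cc1` and to dinitrogen `N#N`. The step shows a reaction energy in electronic energy between the minima at the two ends of the path at B3LYP-D3(BJ)/def2-SVP in the gas phase that comes to -30.9 kcal/mol. It also shows a reaction energy in electronic energy between the minima at the two ends of the path at ωB97M-V/def2-TZVP//B3LYP-D3(BJ)/def2-SVP in the gas phase that comes to -35.3 kcal/mol.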